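`C1CC[S:4]C1.CCC[C@@H:5](C)[F:1]`

Look at the structures as drawn, because the groups on the reacting atoms can be read straight off. C5 carries F1, a methyl group, a propyl group and one hydrogen. One partner is a saturated five-membered ring. S4 is the one heteroatom in that ring, and it has a methylene group on each side. Here is the step: `C1CC[S:4]C1.CCC[C@@H:5](C)[F:1]>>CCC[C@H:5](C)[S+:4]1CCCC1.[F-:1]`. The step drawn here, read from left to right, is a bimolecular alkylation of a sulfide by an alkyl halide to a sulfonium salt. On the right of the arrow, S4 bears a positive formal charge and F1 stands alone as fluoride. So S4-C5 forms and C5-F1 breaks.

What would you forecast from these structures alone? The forecaster reasoned that fluoride would be a poor leaving group and that stretching C5-F1 would cost a great deal. It reasoned that the secondary carbon C5 would make the attack harder. The sulfur should help as a soft nucleophile, but it should drive the step less strongly than an anion would. The forecaster expected a late transition state because cleaving C5-F1 should be the expensive part. The forecaster reasoned that S4-C5 would change before C5-F1. It assumed a single transition state with no intermediate, so the path should run in one stage.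

Now turn to the calculation, where unless something else is named, an energy here is an electronic energy at B3LYP-D3(BJ)/ma-def2-SVP (with p functions on hydrogen) in a conductor-like polarizable continuum model of acetonitrile, and a barrier is counted from the complex of the two partners; the geometries were optimised in that medium too. By bond order is meant the Wiberg bond order in the IAO basis. Keep your eye on S4, C5 and F1. 3% into the stretch of the path in which the bonds change, the electronic energy at B3LYP-D3(BJ)/ma-def2-SVP (with p functions on hydrogen) in a conductor-like polarizable continuum model of acetonitrile stands at 11.6 kcal/mol above the complex of the two partners; S4-C5 is 2.95 Å long (bond order 0.03), C5-F1 is 1.56 Å long (0.73).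

Where does the transition state lie? The transition state comes at 56% of the stretch of the path in which the bonds change.

How high is the barrier? The calculation gives a 41.2 kcal/mol barrier in electronic energy above the complex of the two partners at ωB97M-V/def2-TZVP//B3LYP-D3(BJ)/ma-def2-SVP (with p functions on hydrogen) in a conductor-like polarizable continuum model of acetonitrile. Beside it stands a 32.8 kcal/mol barrier in electronic energy above the complex of the two partners at B3LYP-D3(BJ)/ma-def2-SVP (with p functions on hydrogen) in a conductor-like polarizable continuum model of acetonitrile. The blind forecast of 36.0 kcal/mol for the barrier in electronic energy above the complex of the two partners at B3LYP-D3(BJ)/ma-def2-SVP (with p functions on hydrogen) in a conductor-like polarizable continuum model of acetonitrile came out 3.2 kcal/mol too high.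

Which of the two bonds has come further at the transition state? At the transition state, S4-C5 is less advanced than C5-F1. The blind forecast that the transition state would be late holds: judged by how far the bond changes have come at the transition state, 61% on average (under 40% early, over 60% late), the transition state is late; the per cent of the stretch says where it lies on the way, which is another measure. As for the sequence, the blind forecast that S4-C5 would change before C5-F1 along the path has the numbers leaning against it: they put C5-F1 ahead, though not by enough on every measure for a firm call. On the shape of the path: the forecast that the path would run in one stage holds: along the path the bonds change in one stage.

Now look again at S4-C5 and C5-F1. 99% into the stretch of the path in which the bonds change, the electronic energy at B3LYP-D3(BJ)/ma-def2-SVP (with p functions on hydrogen) in a conductor-like polarizable continuum model of acetonitrile stands at 23.9 kcal/mol above the complex of the two partners; S4-C5 is 2.03 Å long (bond order 0.83), C5-F1 is 2.66 Å long (0.03). At 99% of that stretch the path is not yet at its end: the energy there lies 9.5 kcal/mol above the minimum at the product end of the path. The step has a reaction energy in electronic energy between the minima at the two ends of the path at B3LYP-D3(BJ)/ma-def2-SVP (with p functions on hydrogen) in a conductor-like polarizable continuum model of acetonitrile that comes to 14.4 kcal/mol.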